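`C/[N:2]=[CH:1]/[CH-:8][N+:6]#[C:7]C(F)(F)F`

How far has the new bond C7-N2 come at the saddle point of this ring closure, and how high does that saddle point lie? The step as drawn is `C/[N:2]=[CH:1]/[CH-:8][N+:6]#[C:7]C(F)(F)F>>C[n:2]1[cH:1][cH:8][n:6][c:7]1C(F)(F)F`. As drawn, from left to right, this step is a ring closure of a C-imidoyl nitrile ylide to an imidazole.

The answer starts from the structures. The reactant `C/[N:2]=[CH:1]/[CH-:8][N+:6]#[C:7]C(F)(F)F` is an open chain. N2 bears a methyl group and is double-bonded to C1; C1 is bonded to C8, which bears a formal negative charge; C8 is bonded to N6, which bears a formal positive charge; N6 is triple-bonded to C7, and C7 bears the trifluoromethyl group. The product `C[n:2]1[cH:1][cH:8][n:6][c:7]1C(F)(F)F` is a five-membered ring. Exactly one bond forms, C7-N2, and it joins the two ends of the chain, with the methyl group on one reacting atom and the trifluoromethyl group on the other. No bond breaks. Around the chain, C1-N2 drops to a single bond, C8-C1 rises to a double bond, and C7-N6 gives up its triple bond. Three questions stand open: how long is the new bond at the saddle point, how far have the bonds of the chain moved there, and does charge pass from N2 to C7?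

The optimised saddle point has a C7-N2 distance of 2.65 Å at the transition state, set against a C7-N2 distance of 1.37 Å at the product end of the path. Charges are IAO charges and bond orders are Wiberg bond orders in the IAO basis, at B3LYP-D3(BJ)/def2-SVP. C7-N2 stands at 8% of its change in bond order at the transition state. The bonds of the chain stand as C8-C1 with a bond order of 1.11, C1-N2 with a bond order of 1.82 and C7-N6 with a bond order of 1.98. The saddle point is early. For the charge, the calculation places -0.26 e on N2 at the reactant end of the path and -0.26 e on N2 at the transition state. On the other reacting atom it places -0.07 e on C7 at the reactant end of the path and -0.02 e on C7 at the transition state.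

What does the climb cost? Here the level is ωB97M-V/def2-TZVP//B3LYP-D3(BJ)/def2-SVP in the gas phase, energies are told in free energy (low modes after Grimme, 1 M) and a barrier is measured from the minimum at the reactant end of the path, save where something else is named. The calculation gives a 2.9 kcal/mol barrier at ωB97M-V/def2-TZVP//B3LYP-D3(BJ)/def2-SVP in the gas phase, in free energy (low modes after Grimme, 1 M), above the minimum at the reactant end of the path. Does a continuum solvent change that barrier? Going from the gas phase to the SMD (solvation model based on density) continuum model of acetonitrile at B3LYP-D3(BJ)/def2-SVP, in electronic energy, moves the barrier, counted from the minimum at the reactant end of the path, by 0.7 kcal/mol: the two values count as about the same. Where does the step end? It ends with a -65.3 kcal/mol reaction energy at ωB97M-V/def2-TZVP//B3LYP-D3(BJ)/def2-SVP in the gas phase, in free energy (low modes after Grimme, 1 M), between the minima at the two ends of the path.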